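`C[C:8]#[N+:9][CH2-:1].COC(=O)C[C:3]#[C:4]C`

We have two bonds to make, C8-C3 and C1-C4, and we write the whole step on the board so that we can point at it: `C[C:8]#[N+:9][CH2-:1].COC(=O)C[C:3]#[C:4]C>>COC(=O)C[C:3]1=[C:4](C)[CH2:1][N:9]=[C:8]1C`. The step drawn here, read from left to right, is a 1,3-dipolar cycloaddition of a nitrile ylide to an alkyne.

Let us take the left side one partner at a time. One partner is `C[C:8]#[N+:9][CH2-:1]`. Its C1 is a methylene end with a formal negative charge, its N9 carries a formal positive charge, and its C8 carries a methyl group. N9 stands between C1 and C8, and those two carbons are the atoms of this partner that take up the new bonds. The other partner is `COC(=O)C[C:3]#[C:4]C`. C3 and C4 are joined by a triple bond as drawn. C3 carries a methylene that leads on to the ester group, and C4 carries a methyl group. The labels pair C3 with C8 and C4 with C1.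

On the right we have `COC(=O)C[C:3]1=[C:4](C)[CH2:1][N:9]=[C:8]1C`. The product as drawn holds a five-membered ring with one nitrogen atom. In that ring C3 and C4 are joined by a double bond, and N9 is joined to C8 by a double bond and to C1 by a single bond. The methylene and its ester group still hang on C3, and the methyl groups still stand on C4 and C8. Every atom of both partners is in the product.

That is what the drawing tells us, and from here we need the calculation. Energies are given in electronic energy at B3LYP-D3(BJ)/def2-SVP in the gas phase and a barrier is counted from the complex of the two partners, unless something else is named. Bond orders are Wiberg bond orders in the IAO basis.

We keep our eyes on C8-C3 and C1-C4 as we walk along the path. In the calculation, at 25% of the stretch of the path in which the bonds change, the electronic energy at B3LYP-D3(BJ)/def2-SVP in the gas phase is 12.0 kcal/mol above the complex of the two partners, with C8-C3 at 2.49 Å (bond order 0.17), C1-C4 at 2.53 Å (0.17).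

Where does the transition state lie? The transition state comes at 28% of the stretch of the path in which the bonds change.

And how high does it stand? The calculation gives a 12.1 kcal/mol barrier at B3LYP-D3(BJ)/def2-SVP in the gas phase, in electronic energy, above the complex of the two partners. Beside it stands a 13.2 kcal/mol barrier at ωB97M-V/def2-TZVP//B3LYP-D3(BJ)/def2-SVP in the gas phase, in electronic energy, above the complex of the two partners.

How far have the bond changes come there? Judged by how far the bond changes have come at the transition state, 19% on average (under 40% early, over 60% late), the transition state is early; the per cent of the stretch says where it lies on the way, which is another measure. Along the path the bonds change in one stage.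

Now we look again at C8-C3 and C1-C4. On the computed path, at 51% of the stretch of the path in which the bonds change, the electronic energy at B3LYP-D3(BJ)/def2-SVP in the gas phase is 2.3 kcal/mol above the complex of the two partners, with C8-C3 at 2.22 Å (bond order 0.50), C1-C4 at 2.15 Å (0.54).

The path goes on beyond the point at 51% of that stretch: the energy there is still 89.7 kcal/mol above the minimum at the product end of the path. For the step as a whole, the calculation finds a -87.4 kcal/mol reaction energy at B3LYP-D3(BJ)/def2-SVP in the gas phase, in electronic energy, between the minima at the two ends of the path.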